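`O=C1O[C@H](CN1c1cnn2c1[CH2:4][N:5]([C:7]([NH:6][c:2]1cc(c(c(F)c1)F)F)=[O:1])[C@H:3](C2)C1CC1)c1ccc(cc1)F`

The pyrazole, the ring fused to it, the cyclopropyl group on C3, the trifluorophenyl group on N6 and the fluorophenyl group on the ring with its own carbonyl stay the same on both sides of this step.

`O=C1O[C@H](CN1c1cnn2c1[CH2:4][N:5]([C:7]([NH:6][c:2]1cc(c(c(F)c1)F)F)=[O:1])[C@H:3](C2)C1CC1)c1ccc(cc1)F`

Read off the drawing, the moving part is C7-N5, the bond from the urea carbonyl carbon to the ring nitrogen. No bond forms or breaks: this is a turn around the bond from carbon to nitrogen of a urea. N5 carries C4, C3 and C7, while N6 on the other flank of C7 carries the aryl ring and a hydrogen. The source of both geometries and energies is a neural network potential named OrbMol v2. Keep two ring carbons in view as the bond turns. At the start C4 stands on the side of O1, and at the end C3 does.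

A forecaster was given the kind of step, the drawing and a short note on the start, and no number. It reasoned that N5 shared its lone pair with the carbonyl but competed with N6 for it, leaving C7-N5 with less double-bond character than an amide bond has. The electron-poor trifluorophenyl group, it thought, drew the lone pair of N6 away from the carbonyl, handing N5 a little more of the conjugation and lifting the barrier a touch above that of a simple alkyl aryl urea. It placed C3 beside the hydrogen on N6, with the cyclopropyl group roughly axial, and judged the flat forms only moderately crowded. At the transition state it pictured N5 turned roughly perpendicular to the urea plane and pyramidalized, its lone pair out of overlap with the carbonyl, while N6 donated harder and the crowding around C3 eased. In the gas phase, it reasoned, nothing around the molecule helped the more polar flat form, and that decided its estimate of the barrier. It also pictured the axis stretching toward a single bond.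

Barriers start from the starting form, as gas-phase electronic energy. The computation gives a barrier of 4.6 kcal/mol. One starting conformer underlies the barrier. The guess of 12.5 kcal/mol for the barrier came out 7.9 kcal/mol too high. The end minus the start is -0.2 kcal/mol, too little to call one the lower.

Now for the bond lengths and the two torsions that track the turn. At the start C7-N5 is 1.40 Å, at the transition state 1.44 Å, at the end 1.39 Å. On the axis at the saddle point the forecaster offered 1.45 Å, which is 0.01 Å too long. The torsion angle O1-C7-N5-C4 reads 68° at the saddle, against about 5° at the start and about 135° at the end. The torsion O1-C7-N5-C3 runs from about -130° through -59° at the transition state to about -5°. At the saddle point C4 and C3 straddle the carbonyl plane and lean toward O1. N5 itself comes next. The sum of the three bond angles at N5 moves from 344° through about 335° in the transition structure to 347°. The nitrogen on the other flank of the carbonyl gets its own check. At the transition state C7-N6 is 1.36 Å; it is 1.38 Å at the start and 1.38 Å at the end. The tilt about C7-N6, counted from flat, reads about 0° at the saddle point, against about 5° at the start and about 5° at the end.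

Last, a note on what these energies stand on. OrbMol v2 approximates ωB97M-V/def2-TZVPD. One loose end goes in my notes. Just one of the two paths over the top was calculated.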